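`CC(C)/[CH:3]=[S+:8]/[O-:9].COC[C:7]#[C:5]C`

The ring in which the bonds change has five atoms, C3, S8, O9, C7 and C5, and the reaction as drawn is `CC(C)/[CH:3]=[S+:8]/[O-:9].COC[C:7]#[C:5]C>>COC[C:7]1=[C:5](C)[C@@H:3](C(C)C)[S:8][O:9]1`. As drawn, from left to right, this step is a 1,3-dipolar cycloaddition of a sulfine (a thiocarbonyl oxide) to an alkyne. This sulfine has two forms, and this step starts from the one with the larger group on carbon across from the oxygen; its barrier and reaction energy count from that form alone. On the left stand two molecules. C3 bears an isopropyl group and one hydrogen and is doubly bonded to S8, which carries a positive formal charge; O9, joined to S8, carries a negative one. The alkyne has a methyl group on C5 and a methoxymethyl group on C7. On the right stands a single molecule with a five-membered ring, which holds S8 and O9 side by side, and C3 in it is a stereocentre. C3-C5 and O9-C7 are the new bonds, and C3-S8 drops to a single bond. C5-C7, a triple bond on the left, is the double bond of the ring on the right. The formal charges are gone in the product. How high does the path climb between the separated molecules and this ring? How much does that height depend on the kind of energy in which it is told, and on the standard state of a free energy?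

Here the level is ωB97M-V/def2-TZVP//B3LYP-D3(BJ)/def2-SVP in the gas phase, energies are told in electronic energy and a barrier is measured from the separated molecules, save where something else is named. The calculation finds a 21.6 kcal/mol barrier at ωB97M-V/def2-TZVP//B3LYP-D3(BJ)/def2-SVP in the gas phase, in electronic energy, above the separated molecules. Zero-point energy comes next, and with it the step has a 22.9 kcal/mol barrier at ωB97M-V/def2-TZVP//B3LYP-D3(BJ)/def2-SVP in the gas phase, in electronic energy with zero-point energy, above the separated molecules. The barrier, counted from the separated molecules, rises by 1.3 kcal/mol when electronic energy with zero-point energy takes the place of electronic energy at B3LYP-D3(BJ)/def2-SVP in the gas phase. The next kind of energy is enthalpy, for which the saddle point lies at a 22.3 kcal/mol barrier at ωB97M-V/def2-TZVP//B3LYP-D3(BJ)/def2-SVP in the gas phase, in enthalpy, above the separated molecules. The barrier, counted from the separated molecules, moves by 0.7 kcal/mol when enthalpy takes the place of electronic energy at B3LYP-D3(BJ)/def2-SVP in the gas phase: the two values count as about the same. Free energy comes next; in its harmonic form the step carries a 37.2 kcal/mol barrier at ωB97M-V/def2-TZVP//B3LYP-D3(BJ)/def2-SVP in the gas phase, in free energy (harmonic, 1 atm), above the separated molecules. The barrier, counted from the separated molecules, rises by 15.6 kcal/mol when free energy (harmonic, 1 atm) takes the place of electronic energy at B3LYP-D3(BJ)/def2-SVP in the gas phase. Low modes treated after Grimme give a 37.3 kcal/mol barrier at ωB97M-V/def2-TZVP//B3LYP-D3(BJ)/def2-SVP in the gas phase, in free energy (low modes after Grimme, 1 atm), above the separated molecules. The standard state is the last thing to change. For dissolved molecules, the standard state of a free energy is the fixed reference concentration to which every species is referred, in place of a fixed reference pressure. With that standard state, the harmonic form of free energy gives a 35.3 kcal/mol barrier at ωB97M-V/def2-TZVP//B3LYP-D3(BJ)/def2-SVP in the gas phase, in free energy (harmonic, 1 M), above the separated molecules. The low modes after Grimme, in the same standard state, give a 35.4 kcal/mol barrier at ωB97M-V/def2-TZVP//B3LYP-D3(BJ)/def2-SVP in the gas phase, in free energy (low modes after Grimme, 1 M), above the separated molecules.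

The step ends in the ring. The step has a reaction energy of -48.3 kcal/mol at ωB97M-V/def2-TZVP//B3LYP-D3(BJ)/def2-SVP in the gas phase, in electronic energy, between the minima at the two ends of the path. The path has a reaction energy of -58.5 kcal/mol at B3LYP-D3(BJ)/def2-SVP in the gas phase, in electronic energy, between the minima at the two ends of the path.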